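Which bonds does this step make, what becomes of each reactant, and what does the calculation say about a further step of its class?

In the diazo compound `[N-:9]=[N+:5]=[CH:4]c1ccccc1`, C4 bears a phenyl group and one hydrogen, and the chain runs on from C4 through N5 to N9. In the partner `[S:7]=[C:8]1CCCCC1`, C8 carries S7 by a double bond and stands between two methylene groups of a six-membered carbon ring. The whole step reads `c1ccc([CH:4]=[N+:5]=[N-:9])cc1.C1CC[C:8](=[S:7])CC1>>c1ccc([C@@H:4]2[N:5]=[N:9][C:8]3(CCCCC3)[S:7]2)cc1`. As drawn, from left to right, this step is a 1,3-dipolar cycloaddition of a diazo compound to a thiocarbonyl group.

The chain C4, N5, N9 has a positive formal charge on N5 and a negative one on N9. The thiocarbonyl group brings two atoms, C8 and S7. The product `c1ccc([C@@H:4]2[N:5]=[N:9][C:8]3(CCCCC3)[S:7]2)cc1` is one molecule with no formal charges, and no atom departs. Two bonds are new: C4-S7 forms, joining the carbon end of the chain to sulfur, and N9-C8 forms, joining the nitrogen end to the thiocarbonyl carbon. C4-N5 drops to a single bond, and S7-C8 drops to a single bond. The new ring has five members, C4, N5, N9, C8 and S7, with a double bond between the two nitrogens. On the product side, C4 carries four different groups: the phenyl group, hydrogen, N5 and S7, and the drawing gives it a defined configuration. C8 carries S7, N9 and two methylene groups, and it belongs to both the new ring and the cyclohexane ring of the product.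

A reaction energy is the difference between the separate, relaxed molecules of the two sides; the two levels differ in how the energy is computed, not in the structures: the geometries are those of B3LYP-D3(BJ)/def2-SVP; the comparison is of electronic energies in the gas phase. From B3LYP-D3(BJ)/def2-SVP to ωB97M-V/def2-TZVP this step's reaction energy goes from -27.6 kcal/mol to -33.9 kcal/mol; that is a shift of -6.3 kcal/mol. For this class (71 counted steps), the shift has a median of -5.2 kcal/mol, eight of ten from -6.2 kcal/mol to -4.2 kcal/mol; among those counted, this step lies under that span. With a further step of this class in hand, take 5.2 kcal/mol off the value at B3LYP-D3(BJ)/def2-SVP, and the result estimates that step's reaction energy at ωB97M-V/def2-TZVP, give or take 1.0 kcal/mol, as far as that span reaches from the median; the margin tells how well the one level can stand in for the other in this class, not how accurate either is. For this step the rule yields -27.6 kcal/mol less 5.2 kcal/mol, that is -32.8 kcal/mol; the value computed at ωB97M-V/def2-TZVP is -33.9 kcal/mol; the two values lie 1.1 kcal/mol apart, outside the margin.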